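Which bonds of the step `N#C[C:3]1=[C:5](C#N)[C@H:11]2[CH2:1][CH2:6][C@@H:2]1[CH:10]=[C:4]2c1ccccc1F>>N#C[c:3]1[c:5](C#N)[cH:11][c:4](-c2ccccc2F)[cH:10][cH:2]1.[CH2:1]=[CH2:6]` have to be made and broken, and what sits at the reacting atoms? C11-C1 and C2-C6 are the two bonds that break, and no pair of atoms unbonded in the reactant becomes bonded. The step drawn here, read from left to right, is a retro-Diels-Alder loss of an alkene from a bicyclooctadiene to an arene. The reactant `N#C[C:5]1=[C:3](C#N)[C@H:2]2[CH:10]=[C:4](c3ccccc3F)[C@@H:11]1[CH2:1][CH2:6]2` is that bicyclooctadiene. Its bridgehead carbons C11 and C2 each carry one hydrogen and are linked by three bridges. One bridge is a saturated unit of two methylene groups, C1 on C11 and C6 on C2, joined by C6-C1. Another bridge is C5 and C3, joined by a double bond and each bearing a cyano group; C5 is bonded to C11, and C3 to C2. The remaining bridge is C4 and C10, also joined by a double bond. C4 is bonded to C11 and bears a phenyl group with a fluorine on the ring carbon next to the point of attachment; C10 is bonded to C2 and carries a hydrogen. The product side holds two molecules. One is the arene `N#C[c:3]1[cH:2][cH:10][c:4](-c2ccccc2F)[cH:11][c:5]1C#N`, whose ring runs through C2, C3, C5, C11, C4 and C10. Its cyano groups stand on the neighbouring carbons C3 and C5, the fluorophenyl group stands on C4, and C11, C10 and C2 each carry one hydrogen. The other is ethene `[CH2:1]=[CH2:6]`, made of C1 and C6. C6-C1 rises to a double bond. C11-C5, C11-C4, C3-C2 and C2-C10, single as drawn in the reactant, gain double-bond character in the arene ring. C5-C3 and C10-C4, double as drawn in the reactant, stand in that ring as arene bonds.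

Each reaction energy is taken between the separate, relaxed molecules of the two sides; electronic energies in the gas phase are used throughout; both levels are run on one set of geometries, from B3LYP-D3(BJ)/def2-SVP. The reaction energy of this step is 5.5 kcal/mol at B3LYP-D3(BJ)/def2-SVP, 7.8 kcal/mol at ωB97M-V/def2-TZVP, a shift of +2.3 kcal/mol. Over 149 counted steps of this class, the median shift is +3.6 kcal/mol, with eight of ten between +2.4 kcal/mol and +5.3 kcal/mol; this step is among those counted and lies under that span. Given a further step of the class, add 3.6 kcal/mol to its reaction energy at B3LYP-D3(BJ)/def2-SVP to estimate the one at ωB97M-V/def2-TZVP, with a margin of 1.7 kcal/mol (how far the span above reaches from its median); the margin is on the shift between the two levels alone, not on how accurate either level is. Worked on this step, 5.5 kcal/mol plus 3.6 kcal/mol makes 9.1 kcal/mol; the value computed at ωB97M-V/def2-TZVP is 7.8 kcal/mol, 1.3 kcal/mol away, inside the margin; a step beyond the span's end nearer the median can still lie inside the margin, which is the span's longer side.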